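What sits at the reacting atoms, read straight off the drawing: `CC(=O)[N-:6][N+:9](C)=[CH2:5].C[C:4]#[C:1]Br>>CC(=O)[N:6]1[N:9](C)[CH2:5][C:1](Br)=[C:4]1C`. As drawn, from left to right, this step is a 1,3-dipolar cycloaddition of an azomethine imine to an alkyne. The azomethine imine is a chain of three atoms, C5, N9 and N6. C5 is a methylene end, doubly bonded to N9. N9 carries a methyl group and the formal positive charge. N6 carries an acetyl group and the formal negative charge. The alkyne is neutral, with C1 and C4 joined by the triple bond, bromine on C1 and a methyl group on C4. Two bonds form: C5-C1 joins the methylene end to the bromine-bearing carbon, and N6-C4 joins the acetyl-bearing nitrogen to the methyl-bearing carbon. C5-N9 drops to a single bond, and C1-C4 drops to a double bond. New in the product `CC(=O)[N:6]1[C:4](C)=[C:1](Br)[CH2:5][N:9]1C` is a neutral five-membered ring holding both nitrogens, and its carbon-carbon double bond has bromine at C1 and methyl at C4. Gas phase, electronic energies, barriers from the separated molecules; the geometries come from B3LYP-D3(BJ)/def2-SVP. This step's barrier is 15.9 kcal/mol at B3LYP/def2-SVP and 6.6 kcal/mol at B3LYP-D3(BJ)/def2-SVP: it moves by -9.3 kcal/mol. Its class, 54 steps computed alike, has a median of -7.6 kcal/mol for that change, with eight of ten from -9.3 kcal/mol to -6.8 kcal/mol: this step lies at the lower edge of that span. For a next step of this class computed alike, add the class's median to its barrier at B3LYP/def2-SVP and allow 1.7 kcal/mol either way for the barrier at B3LYP-D3(BJ)/def2-SVP: the sum lay that near in eight of ten or more of the steps counted. On this step itself the barrier at B3LYP/def2-SVP lies 9.3 kcal/mol from the one at B3LYP-D3(BJ)/def2-SVP; the median added brings it to 8.3 kcal/mol, 1.7 kcal/mol away: within the allowance. This step belongs to the 54 steps counted.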